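Read from the structure as drawn, the open-chain reactant `C/[C:4](N)=[CH:2]\[CH:5]=[CH:7]/N` is a four-carbon chain with two double bonds. C4 bears a methyl group and an amino group. C7, at the other end, bears an amino group and a hydrogen. The inner carbons C2 and C5 carry only hydrogen. In both paths the new bond C4-C7 forms and gives a ring of four atoms. C4-C2 drops to a single bond, C2-C5 rises to a double bond, and C7-C5 drops to a single bond. The bonds that change are thus the same on both sides of the fork, and the paths are told apart by their products alone: path 2 ends at `C[C@]1(N)C=C[C@H]1N`, path 1 at `C[C@@]1(N)C=C[C@@H]1N`. Both ring carbons that carry an amino group are stereocentres in the products, and both are drawn with opposite configuration in the two.

The forecaster reasoned that the ring should close by a twist of both chain ends in a common sense. It reasoned that this twist could run in either of two directions, each of which would lead to one of the two products. The forecaster concluded that the products should be mirror images of each other, and that the two transition states would then be mirror images too. It assumed that both directions would start from one and the same minimum of a reactant without handedness. Mirror-image structures should have equal energies in surroundings without handedness, so the forecaster expected the two barriers to coincide. Any remaining gap, it thought, could come only from differently settled amino groups or from numerical noise.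

The geometry of the saddle points comes before the energies. For what follows, the bond orders are of Wiberg's kind, in the IAO basis, at B3LYP-D3(BJ)/def2-SVP. The calculation finds that C4-C7 stands at 45% of its change in bond order at the transition state of path 2, and that C4-C7 stands at 45% of its change in bond order at the transition state of path 1. Set side by side, the share of its change in bond order that C4-C7 has made at the transition state of path 1, 45%, and that at the transition state of path 2, 45%, are about the same. On the position along the path, the transition state is central in both paths.

For the energies, the level is ωB97M-V/def2-TZVP//B3LYP-D3(BJ)/def2-SVP in the gas phase and the energies are given in electronic energy, unless something else is named; a barrier is counted from the minimum at the reactant end of the path. The ring closure on path 2 comes out with a reaction energy of 15.9 kcal/mol in electronic energy between the minima at the two ends of the path at ωB97M-V/def2-TZVP//B3LYP-D3(BJ)/def2-SVP in the gas phase on path 2. For the pair, the calculation gives that the reaction energy in electronic energy between the minima at the two ends of the path at ωB97M-V/def2-TZVP//B3LYP-D3(BJ)/def2-SVP in the gas phase on path 1, 15.9 kcal/mol, and that on path 2, 15.9 kcal/mol, are about the same.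

On the heights of the two saddle points, the blind forecast that the two barriers would come out about the same holds: the barrier in electronic energy above the minimum at the reactant end of the path at ωB97M-V/def2-TZVP//B3LYP-D3(BJ)/def2-SVP in the gas phase on path 1, 49.3 kcal/mol, and that on path 2, 49.3 kcal/mol, are about the same. As for the gap itself, the barrier in electronic energy above the minimum at the reactant end of the path at ωB97M-V/def2-TZVP//B3LYP-D3(BJ)/def2-SVP in the gas phase of path 2 and that of path 1 lie 0.0 kcal/mol apart, which counts as about the same. The geometry's own level gives a barrier of 48.2 kcal/mol in electronic energy above the minimum at the reactant end of the path at B3LYP-D3(BJ)/def2-SVP in the gas phase on path 2, and for the other direction of closure a barrier of 48.2 kcal/mol in electronic energy above the minimum at the reactant end of the path at B3LYP-D3(BJ)/def2-SVP in the gas phase on path 1. On the question of selectivity, path 1 and path 2 lie too close to name a winner.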